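A methyl group and a benzene ring with a meta cyano group both sit on one alkene carbon, and an aldehyde group stands at the other end of the chain: `N#Cc1cccc(/[C:9]([CH3:7])=[CH:6]/[CH:2]=[O:8])c1>>N#Cc1cccc([C:9](=[CH2:7])/[CH:6]=[CH:2]\[OH:8])c1`. As drawn, from left to right, this step is a [1,5] sigmatropic shift of hydrogen from a methyl group, cis to the carbonyl group, to the oxygen of an enone or enal, giving a dienol. The reactant is an enal. The aldehyde carbon C2 bears one hydrogen, is double-bonded to O8 and is joined by a single bond to C6. C6 bears one hydrogen and is double-bonded to C9. C9 carries the aryl ring and the methyl carbon C7, and H7 is one of the three hydrogens on C7. The reacting atoms run in a chain from C7 through C9, C6 and C2 to O8. H7-C7 breaks and H7-O8 forms. C7-C9 rises to a double bond, and C6-C2 rises to a double bond. C9-C6 drops to a single bond, and C2-O8 drops to a single bond. The product is a dienol in which C7 is a terminal methylene carbon with two hydrogens and O8 is a hydroxyl oxygen bearing the former H7. On geometries from B3LYP-D3(BJ)/def2-SVP throughout: electronic energies in the gas phase, with barriers from the reactant at its lowest located minimum. Between M06-2X/def2-TZVP and ωB97M-V/def2-TZVP this step's barrier moves by +0.4 kcal/mol: from 27.7 kcal/mol to 28.1 kcal/mol. The median move among 225 steps of its class computed alike is +0.5 kcal/mol; eight of ten are found in the span from +0.2 kcal/mol to +0.8 kcal/mol: this step lies inside that span. The ωB97M-V/def2-TZVP barrier of a next step computed alike is estimated from its M06-2X/def2-TZVP barrier by adding the class's median, and 0.3 kcal/mol is the allowance: in eight of ten cases or more a counted step stayed within the allowance. If nothing is added, this step's barrier at M06-2X/def2-TZVP is 0.4 kcal/mol off the one at ωB97M-V/def2-TZVP; the sum comes to 28.2 kcal/mol with the median, 0.1 kcal/mol away: within the allowance. The 225 steps counted include this step.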